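The forecaster saw the structures and the bonds that change, and it saw no number of the calculation. The drawing runs `[C-:1]#[O+:8].C[O:2][C:3](=O)C=O>>C[O:2][C:1](=[O:8])[C:3](=O)C=O`. Partner A is `[C-:1]#[O+:8]`, which bears C1 and O8, and partner B is `C[O:2][C:3](=O)C=O`, which bears O2 and C3. In the drawing C3 holds O2 in partner B, and an aldehyde group stands beside C3. The step must break C3-O2 and must form C3-C1 and C1-O2, so C1 ends up between C3 and O2. That much a drawing settles. It is silent on the cost, on the lengths and on how far each bond has come at the saddle point, and each of these has to be asked for separately.

How hard should this be? The forecaster pictured one motion, with C1 attacking C3 while O2 slides across to C1 in a triangle of the three atoms. It reasoned that C1 should be only a weak nucleophile. It expected the atoms to be compressed considerably before any stabilization arrived. It thought the aldehyde group beside C3 would make that carbon more electrophilic and would help the attack. The forecaster concluded that breaking a strong carbon-oxygen bond in a tight triangle would get little compensation from the partly formed bond to C1. The forecaster guessed a figure for the barrier from that balance. It expected C3-C1 to be still long at the transition state and C3-O2 to be stretched beyond a normal single bond yet unbroken. It reasoned that both bonds would be partly changed, so the transition state should sit centrally on the path.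

Those are claims, and each needs a number to test it. A number also needs its terms, and here energies are given in electronic energy at ωB97M-V/def2-TZVP//B3LYP-D3(BJ)/def2-SVP in the gas phase, unless something else is named, and a barrier is counted from the separated molecules. What do the frontier orbitals offer the two partners? On that question, the gap from the HOMO of partner A to the LUMO of partner B at B3LYP-D3(BJ)/def2-SVP, 7.7 eV, is larger than the gap from the HOMO of partner B to the LUMO of partner A at B3LYP-D3(BJ)/def2-SVP, 6.6 eV. How many stages does the path pass through? The path has a single stage.

Now the cost. Where does the energy sit, in the deformed partners or in their contact? The 0.2 kcal/mol of electronic energy to distort partner A, the 43.6 kcal/mol of electronic energy to distort partner B and the electronic interaction energy of 1.8 kcal/mol between them add up to the barrier of 45.6 kcal/mol in electronic energy above the separated molecules at B3LYP-D3(BJ)/def2-SVP in the gas phase. That division rests on the method used for the geometry, and the convention above names a second method for the height itself. The calculation arrives at a barrier in electronic energy above the separated molecules at ωB97M-V/def2-TZVP//B3LYP-D3(BJ)/def2-SVP in the gas phase that comes to 53.4 kcal/mol. The blind forecast of 54.0 kcal/mol for the barrier in electronic energy above the separated molecules at ωB97M-V/def2-TZVP//B3LYP-D3(BJ)/def2-SVP in the gas phase lies 0.6 kcal/mol over the calculated value and counts as a hit.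

An energy says nothing yet about the shape, so the bonds have to be taken one at a time. Begin with the bond that forms at C3. The optimised structures have C3-C1 measuring 1.54 Å at the product end of the path and C3-C1 measuring 1.59 Å at the transition state. The forecast of 1.98 Å for C3-C1 is 0.39 Å longer than the calculated value. What of the bond that breaks? Its two entries are C3-O2 measuring 1.33 Å at the reactant end of the path and C3-O2 measuring 1.71 Å at the transition state. As to that stretch, the forecast of 1.85 Å for C3-O2 is 0.14 Å longer than the calculated value and counts as a hit. The remaining bond has an entry of each kind as well, with C1-O2 measuring 1.33 Å at the product end of the path and C1-O2 measuring 1.91 Å at the transition state. C3-O2 at the transition state, 1.71 Å, is shorter than C1-O2, 1.91 Å.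

Lengths of different bonds are hard to compare, so a measure of change is needed. For that, the bond orders are of Wiberg's kind, in the IAO basis and the charges are IAO charges, at B3LYP-D3(BJ)/def2-SVP. The two new bonds stand apart, since the bond order of C1-O2 at the transition state, 0.37, is smaller than that of C3-C1, 0.76. The old bond keeps a C3-O2 bond order of 0.49 at the transition state, and partner A's own bond carries a C1-O8 bond order of 2.27. Does charge cross between the partners? Partner A has given up 0.26 e of charge at the transition state, and partner B has taken up 0.26 e of charge at the transition state.

How far has each bond travelled? C3-C1 has covered 86% of the way to its product bond order at the transition state, and C1-O2 has covered 33% of the way to its product bond order. For the breaking bond, C3-O2 has covered 58% of the way to its product bond order. Along the way, along the path C1-O2 lags behind C3-C1, and along the path C1-O2 lags behind C3-O2. Over all three, the three forming and breaking bonds have made 59% of their change in bond order on average at the transition state, and the calculation reports a synchronicity of 0.77 at the transition state. On the position of the saddle point, the blind forecast that the transition state would be central holds: the saddle point is central.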